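At the reactant end of the path, before any bond has started to change, this case is an open chain. The reaction as drawn is `COC(=O)[C:1](/[CH:6]=[CH:7]/OC(C)=O)=[N+:3]=[N-:9]>>COC(=O)[C:1]1=[CH:6][C@@H:7](OC(C)=O)[N:9]=[N:3]1`. As drawn, from left to right, this step is a 1,5-electrocyclisation of a vinyldiazo compound to a 3H-pyrazole.

On the left, C1 carries the ester group and stands between two neighbours: C6 of the vinyl unit and N3 of the diazo unit. N3 bears the formal positive charge, and the terminal N9 the formal negative one. C6 is doubly bonded to C7, and C7 carries the acetoxy group. On the right, the atoms C1, C6, C7, N9 and N3 make up a five-membered ring, and the formal charges are gone. One bond is new in the drawing: C7-N9 forms, and it closes the ring. C6-C1 rises to a double bond. C7-C6 drops to a single bond, and so does C1-N3. N3-N9 is drawn double on both sides. C7 keeps its acetoxy group and its hydrogen, and in the ring it is a stereocentre. The ester group stays on C1 throughout.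

The drawing leaves open how the path runs between these two ends: how high it climbs, where its transition state lies, and how the changes of these bonds are spaced along it. Two conventions hold for all that comes next. Unless something else is named, an energy here is an electronic energy at B3LYP-D3(BJ)/def2-SVP in the gas phase, and a barrier is counted from the minimum at the reactant end of the path. The charges are IAO charges and the bond orders are of Wiberg's kind, in the IAO basis.

The atoms to look at are C7 and N9, the two ends of the chain that have to meet. On the computed path, at 3% of the stretch of the path in which the bonds change the electronic energy at B3LYP-D3(BJ)/def2-SVP in the gas phase is 19.8 kcal/mol above the minimum at the reactant end of the path, with C7-N9 at 2.55 Å (bond order 0.11).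

Where does the transition state lie? The transition state comes at 41% of the stretch of the path in which the bonds change. Judged by how far the bond changes have come, the transition state is central.

How high is that saddle point? The calculation gives it a 28.8 kcal/mol barrier in electronic energy above the minimum at the reactant end of the path at B3LYP-D3(BJ)/def2-SVP in the gas phase. Beside that stands a 28.7 kcal/mol barrier in electronic energy above the minimum at the reactant end of the path at ωB97M-V/def2-TZVP//B3LYP-D3(BJ)/def2-SVP in the gas phase.

In how many stages do the bonds change? Along the path the bonds change in one stage.

And where on the stretch does C7-N9 pass the midpoint of its change? C7-N9 reaches half of its change at 48% of the stretch of the path in which the bonds change.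

The pair C7 and N9 comes up once more, on the product side of the saddle point. In the calculation, at 74% of the stretch of the path in which the bonds change the electronic energy at B3LYP-D3(BJ)/def2-SVP in the gas phase is 21.3 kcal/mol above the minimum at the reactant end of the path, with C7-N9 at 1.78 Å (bond order 0.77). At 74% of that stretch the path is not yet at its end: the energy there lies 14.6 kcal/mol above the minimum at the product end of the path. The step carries a 6.7 kcal/mol reaction energy in electronic energy between the minima at the two ends of the path at B3LYP-D3(BJ)/def2-SVP in the gas phase. With the geometries unchanged, a better level, ωB97M-V/def2-TZVP, gives this step a reaction energy of -2.4 kcal/mol. Whether the step is uphill or downhill therefore depends on the level.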